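I start with what is drawn: `C/[N+:9]([O-:3])=[CH:5]/c1ccc(F)cc1` and `CS[C:8]#[C:2]C`. In the molecule with the fluorophenyl ring, N9 carries a methyl group and the formal positive charge. O3 sits on N9 and carries the formal negative charge. C5 is double-bonded to N9 and carries one hydrogen and the fluorophenyl ring. In the other molecule, C8 and C2 share a triple bond. C8 carries the methylthio group and C2 carries a methyl group. Neither of them carries a hydrogen.

The reacting ends are O3 and C5 on one side, C8 and C2 on the other. I can join them in two ways, and I write both down. One way is `C/[N+:9]([O-:3])=[CH:5]/c1ccc(F)cc1.CS[C:8]#[C:2]C>>CS[C:8]1=[C:2](C)[O:3][N:9](C)[C@@H:5]1c1ccc(F)cc1`. Here C5-C8 forms and O3-C2 forms. I call it the methylthio-bearing carbon at carbon path. The other way is `C/[N+:9]([O-:3])=[CH:5]/c1ccc(F)cc1.CS[C:8]#[C:2]C>>CS[C:8]1=[C:2](C)[C@@H:5](c2ccc(F)cc2)[N:9](C)[O:3]1`. Here C5-C2 forms and O3-C8 forms. I call it the methylthio-bearing carbon at oxygen path. Each product holds a ring of five atoms. On both paths C5-N9 drops to a single bond and C2-C8 drops to a double bond.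

What would one expect from the structures alone? The forecaster reasoned that O3 would be the nucleophilic end of the dipole and C5 the end accepting electron density. It reasoned that a sulfur lone pair would push electron density onto C2. It thought that C8 would then prefer to receive the nucleophilic end. The forecaster expected that C5 would pair with C2 and O3 with C8. It expected that sulfur on the carbon attached to oxygen would give a stabilising arrangement. The forecaster argued that a methylthio group on the carbon bonding to C5 would press against the fluorophenyl ring. It judged that the polarisation of the triple bond by sulfur would be moderate. The forecaster expected that the methylthio-bearing carbon at oxygen path would have the lower barrier, and that the gap between the two would be small.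

The setting, unless another is named: electronic energy, ωB97M-V/def2-TZVP//B3LYP-D3(BJ)/def2-SVP, the gas phase, with a barrier measured from the separated molecules. The blind forecast that the methylthio-bearing carbon at oxygen path would have the lower barrier does not hold: the barrier in electronic energy above the separated molecules at ωB97M-V/def2-TZVP//B3LYP-D3(BJ)/def2-SVP in the gas phase on the methylthio-bearing carbon at carbon path, 12.8 kcal/mol, is lower than that on the methylthio-bearing carbon at oxygen path, 15.9 kcal/mol. On the size of the gap, the blind forecast of 2.5 kcal/mol for the gap by which the methylthio-bearing carbon at oxygen path would lie below the other, both barriers taken in electronic energy above the separated molecules at ωB97M-V/def2-TZVP//B3LYP-D3(BJ)/def2-SVP in the gas phase, came out 5.6 kcal/mol too large.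

I set the two barriers side by side and commit to the result. In the calculation, the barrier in electronic energy above the separated molecules at ωB97M-V/def2-TZVP//B3LYP-D3(BJ)/def2-SVP in the gas phase of the methylthio-bearing carbon at oxygen path lies 3.1 kcal/mol above that of the methylthio-bearing carbon at carbon path. The methylthio-bearing carbon at carbon path is favoured over the methylthio-bearing carbon at oxygen path, of the paths computed.

Now I go to the two saddle points. At each one the reacting atoms form a ring of five atoms. For what comes next, charges are IAO charges and bond orders are Wiberg bond orders in the IAO basis, at B3LYP-D3(BJ)/def2-SVP. On the new bonds, the optimised structure has lengths of 2.25 Å for C5-C8 and 2.03 Å for O3-C2 at the transition state of the methylthio-bearing carbon at carbon path. The other saddle point has lengths of 2.14 Å for C5-C2 and 2.21 Å for O3-C8 at the transition state of the methylthio-bearing carbon at oxygen path. How far along the path do these structures stand? The transition state is early in both paths.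

Next I compare the charges, one atom at a time. The charge on C5 at the transition state of the methylthio-bearing carbon at carbon path, -0.02 e, and that at the transition state of the methylthio-bearing carbon at oxygen path, -0.03 e, are about the same. At the triple-bond carbons I read a charge of -0.29 e on C8 at the transition state of the methylthio-bearing carbon at carbon path and a charge of 0.01 e on C2. The other path has a charge of -0.19 e on C8 at the transition state of the methylthio-bearing carbon at oxygen path and a charge of -0.08 e on C2. O3 shows a charge of -0.43 e on O3 at the transition state of the methylthio-bearing carbon at carbon path and a charge of -0.45 e on O3 at the transition state of the methylthio-bearing carbon at oxygen path.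

The two ring products come next. The reaction energy in electronic energy between the separate, relaxed molecules of the two sides at ωB97M-V/def2-TZVP//B3LYP-D3(BJ)/def2-SVP in the gas phase on the methylthio-bearing carbon at oxygen path, -46.2 kcal/mol, is higher than that on the methylthio-bearing carbon at carbon path, -50.3 kcal/mol.

I take one further look at the same two saddle points. The barrier in electronic energy above the separated molecules at B3LYP-D3(BJ)/def2-SVP in the gas phase on the methylthio-bearing carbon at oxygen path, 10.4 kcal/mol, is higher than that on the methylthio-bearing carbon at carbon path, 8.6 kcal/mol.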